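Question: for the cycloaddition `CC(=O)[C:5]#[N+:8][O-:7].CO/[CH:4]=[CH:6]/C=O>>CO[C@H:4]1[C:5](C(C)=O)=[N:8][O:7][C@@H:6]1C=O`, what does "the barrier" mean, and which numbers can be quoted for it?

At the transition state the reacting atoms C4, C5, N8, O7 and C6 form a ring of five atoms. Three of them, C5, N8 and O7, come from `CC(=O)[C:5]#[N+:8][O-:7]`, where C5 carries an acetyl group, N8 a formal positive charge and O7 a formal negative charge. The other two, C4 and C6, are the alkene carbons of `CO/[CH:4]=[CH:6]/C=O`; C4 bears the methoxy group and C6 the aldehyde group. Two bonds form: C5-C4 forms and O7-C6 forms. In the drawn structures the C4-C6 bond drops to a single bond, the C5-N8 bond drops to a double bond, and the product `CO[C@H]1C(C(C)=O)=NO[C@@H]1C=O` holds the five atoms as a ring.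

There is one saddle point. How high does it lie, from which starting point is that height counted, and what do other levels give on the same geometries?

The convention comes before any number: energies are given in electronic energy at ωB97M-V/def2-TZVP//B3LYP-D3(BJ)/def2-SVP in the gas phase, unless something else is named, and a barrier is counted from the separated molecules. On that convention the calculation gives a barrier of 14.9 kcal/mol in electronic energy above the separated molecules at ωB97M-V/def2-TZVP//B3LYP-D3(BJ)/def2-SVP in the gas phase.

Now the starting point of the count. From where else can the height be taken? The same saddle point also stands for a barrier of 21.1 kcal/mol in electronic energy above the complex of the two partners at ωB97M-V/def2-TZVP//B3LYP-D3(BJ)/def2-SVP in the gas phase. How far apart do the two zeros lie at the level of the geometry itself? Counted from the complex of the two partners the barrier in electronic energy at B3LYP-D3(BJ)/def2-SVP in the gas phase is 9.3 kcal/mol higher than counted from the separated molecules. Keep basis-set superposition in mind: with a double-zeta basis, partners that sit close use each other's basis functions, so the complex and the saddle point both come out a few kcal/mol too low relative to the separated molecules.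

Now the level of theory. What does each level give when no geometry is optimised again? With the saddle point and the minima on both sides kept as optimised at B3LYP-D3(BJ)/def2-SVP, the barrier in electronic energy above the separated molecules in the gas phase comes to 8.9 kcal/mol at B3LYP-D3(BJ)/def2-SVP, 9.3 kcal/mol at PBE0-D3(BJ)/def2-SVP, 12.6 kcal/mol at PBE0-D3(BJ)/def2-TZVP, 13.6 kcal/mol at ωB97X-D/def2-SVP and 14.9 kcal/mol at ωB97M-V/def2-TZVP. Each of these can be set against the geometry's own level. For the functional alone, in electronic energy in the gas phase, the change from B3LYP-D3(BJ)/def2-SVP to PBE0-D3(BJ)/def2-SVP//B3LYP-D3(BJ)/def2-SVP moves the barrier, counted from the separated molecules, by 0.5 kcal/mol, which counts as about the same. With the other basis set as well, in electronic energy in the gas phase, the change from B3LYP-D3(BJ)/def2-SVP to PBE0-D3(BJ)/def2-TZVP//B3LYP-D3(BJ)/def2-SVP raises the barrier, counted from the separated molecules, by 3.7 kcal/mol. For the remaining functional, in electronic energy in the gas phase, the change from B3LYP-D3(BJ)/def2-SVP to ωB97X-D/def2-SVP//B3LYP-D3(BJ)/def2-SVP raises the barrier, counted from the separated molecules, by 4.7 kcal/mol.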